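Two bonds have to be made and one has to be broken in the reaction `COC(OC)[C:3]#[CH:7].C1CO[BH:9]O1>>COC(OC)/[CH:3]=[CH:7]/[B:9]1OCCO1`: C7-B9 and C3-H9 form, and B9-H9 breaks. The step drawn here, read from left to right, is a hydroboration of an alkyne by a free monomeric borane, boron and hydrogen adding to one side over four centres. The alkyne `[CH:7]#[C:3]C(OC)OC` ends in the terminal carbon C7, which bears one hydrogen. Its partner in the triple bond, C3, bears the carbon that carries the two methoxy groups. The borane `[BH:9]1OCCO1` is a ring of five atoms: one boron, two oxygens and two carbons. B9 is the boron of that ring, and H9 is the hydrogen on it, outside the ring. In the product `COC(/[CH:3]=[CH:7]/[B:9]1OCCO1)OC` the ring is whole, B9 is bonded to C7, and the former H9 is bonded to C3. C7-C3 is drawn as a triple bond in the alkyne and as a double bond in the product, where the drawing places the boron ring and the carbon with the methoxy groups on opposite sides of it. None of the bonds of the ring or of the methoxy groups forms or breaks. Four atoms take part directly: C3, C7, B9 and H9.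

The path can now be followed from the reactant end. By bond order is meant the Wiberg bond order in the IAO basis. Unless something else is named, barriers are counted from the complex of the two partners and given in electronic energy, in the gas phase, at B3LYP-D3(BJ)/def2-SVP. Along the path the bonds change in one stage.

Along the stretch in question, the atoms to look at are C7, B9, C3 and H9. The point at 1% of the stretch of the path in which the bonds change has an electronic energy at B3LYP-D3(BJ)/def2-SVP in the gas phase of 22.3 kcal/mol above the complex of the two partners, with 2.37 Å for C7-B9 (bond order 0.13), 2.31 Å for C3-H9 (0.00), 1.20 Å for B9-H9 (0.93).

Where does the transition state lie? 41% of the stretch of the path in which the bonds change lies before the transition state. How high does it stand? The calculation gives a barrier of 39.5 kcal/mol above the complex of the two partners, in electronic energy at B3LYP-D3(BJ)/def2-SVP in the gas phase. Beside that barrier stands a barrier of 38.8 kcal/mol above the complex of the two partners, in electronic energy at ωB97M-V/def2-TZVP//B3LYP-D3(BJ)/def2-SVP in the gas phase.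

Does this transition state count as early or as late? At the transition state the three forming and breaking bonds stand, on average, at 33% of their change in bond order; under 40% counts as early and over 60% as late, so it is early; the per cent of the stretch measures something else, the place on the way. Two pairs of labels can be set side by side at this saddle point: C7-B9 with C3-H9, and C7-B9 with B9-H9. At the transition state, C3-H9 is less advanced than C7-B9. Likewise, at the transition state, C7-B9 is further along than B9-H9.

The bond to look at now is B9-H9, with C7-B9 and C3-H9 beside it. The point at 98% of the stretch of the path in which the bonds change has an electronic energy at B3LYP-D3(BJ)/def2-SVP in the gas phase of 10.5 kcal/mol below the complex of the two partners, with 1.53 Å for C7-B9 (bond order 0.96), 1.11 Å for C3-H9 (0.88), 1.97 Å for B9-H9 (0.04).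

From the point at 98% of that stretch the energy has 36.8 kcal/mol yet to fall to the minimum at the product end of the path. The calculation arrives at a -47.3 kcal/mol reaction energy between the minima at the two ends of the path, in electronic energy at B3LYP-D3(BJ)/def2-SVP in the gas phase.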